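Start with what sits at the reacting atoms in `Br[C:8]#[N+:6][O-:3].c1coc([C:9]#[N:1])n1>>Br[c:8]1[n:6][o:3][c:9](-c2ncco2)[n:1]1`. As drawn, from left to right, this step is a 1,3-dipolar cycloaddition of a nitrile oxide to a nitrile. What do you see on the nitrile oxide? Its carbon, C8, bears a bromine atom and is joined by a triple bond to N6, which carries a formal positive charge; N6 in turn bears O3, which carries a formal negative charge. And on the nitrile? Its carbon, C9, is joined by a triple bond to N1 and bears an oxazole ring, attached through the ring carbon that stands between that ring's oxygen and nitrogen. Which bonds must form? Two: C8-N1 joins the carbon of the nitrile oxide to the nitrile nitrogen, and O3-C9 joins the oxygen of the nitrile oxide to the nitrile carbon. What becomes of the triple bonds? C8-N6 and N1-C9 each drop to a double bond in the drawing. The product, `Br[c:8]1[n:6][o:3][c:9](-c2ncco2)[n:1]1`, has one new five-membered ring, with the bromine on C8, the oxazole ring on C9, and the formal charges on N6 and O3 gone. Geometries from B3LYP-D3(BJ)/def2-SVP; on them electronic energies in the gas phase, barriers from the separated molecules. At B3LYP-D3(BJ)/def2-SVP this step's barrier is 9.4 kcal/mol, at B3LYP-D3(BJ)/def2-TZVP 10.9 kcal/mol: a move by +1.5 kcal/mol. In its class, 66 steps computed alike, the same change comes to +2.6 kcal/mol in the median and to between +1.9 kcal/mol and +3.4 kcal/mol in eight of ten: this step lies under the lower end of that span. Take the barrier at B3LYP-D3(BJ)/def2-SVP of a next step computed alike and add the median of its class; the barrier at B3LYP-D3(BJ)/def2-TZVP should lie within 0.8 kcal/mol of that: it held in eight of ten or more of these steps. Taken as it is, this step's barrier at B3LYP-D3(BJ)/def2-SVP misses the one at B3LYP-D3(BJ)/def2-TZVP by 1.5 kcal/mol; with the median added it reads 12.0 kcal/mol and misses by 1.1 kcal/mol: outside the allowance. This step is itself among the 66 steps counted.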